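The groups can be read straight off the drawing: `C/[N+:1]([CH2-:2])=[CH:3]\C#N.C/[CH:6]=[CH:7]/C#N>>C[N:1]1[CH2:2][C@@H:7](C#N)[C@H:6](C)[C@H:3]1C#N`. The step drawn here, read from left to right, is a 1,3-dipolar cycloaddition of an azomethine ylide to an alkene.

The ylide, `[CH2-:2]/[N+:1](C)=[CH:3]/C#N`, has three carbons on its nitrogen N1, which holds the formal plus charge. One is a methyl group, and it stays on N1 throughout. The second is C2, a methylene end with two hydrogens, no other substituent and the formal minus charge. The third is C3, joined to N1 by a double bond as drawn; it carries one hydrogen and a cyano group. The two ends of the ylide therefore differ: C2 has no substituent and C3 has a cyano group. The alkene, `C/[CH:6]=[CH:7]/C#N`, has its double bond between C6 and C7. C6 carries a methyl group and one hydrogen, C7 a cyano group and one hydrogen, and the methyl and cyano groups stand trans across that double bond.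

Two bonds form. C3-C6 joins the cyano-bearing end of the ylide to the methyl-bearing carbon of the alkene. C2-C7 joins the methylene end of the ylide to the cyano-bearing carbon of the alkene. C6-C7 drops to a single bond, and so does N1-C3.

The product, `C[C@H:6]1[C@H:7](C#N)[CH2:2][N:1](C)[C@@H:3]1C#N`, is a neutral five-membered ring of one nitrogen and four carbons, with no formal charges left. C6 now bears its methyl group between C3 and C7, the two ring carbons that bear cyano groups, and C2 is a ring methylene between N1 and C7. C3, C6 and C7 are stereocentres as drawn.

Both barriers are electronic energies in the gas phase, counted from the complex of the two partners, on geometries from B3LYP-D3(BJ)/def2-SVP. The two molecules first bind to a complex that lies 7.7 kcal/mol below them at M06-2X/def2-TZVP; the saddle point lies above that complex and 2.0 kcal/mol below the separated molecules: hence the barriers here count from the complex. Between M06-2X/def2-TZVP and ωB97M-V/def2-TZVP this step's barrier moves by -0.6 kcal/mol: from 5.7 kcal/mol to 5.1 kcal/mol. Its class, 308 steps computed alike, has a median of -0.3 kcal/mol for that change, with eight of ten from -0.6 kcal/mol to +0.2 kcal/mol: this step lies at the lower edge of that span. Between M06-2X/def2-TZVP and ωB97M-V/def2-TZVP the class's median move is small, -0.3 kcal/mol: on a next step of this class computed alike it is the allowance that counts: 0.5 kcal/mol around the barrier at M06-2X/def2-TZVP with the median added, as in eight of ten or more of these steps. For this step the sum is 5.4 kcal/mol and the barrier at ωB97M-V/def2-TZVP 5.1 kcal/mol: 0.3 kcal/mol apart, within the allowance; without the median added the miss is 0.6 kcal/mol; this step is itself among the 308 steps counted.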